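In `CCN1[CH2:1][CH:4]=[CH:3][CH2:9]1` an ethyl group sits on the ring nitrogen. That nitrogen is bonded to C1 and C9, and each of these carbons carries a named hydrogen, H1 on C1 and H9 on C9. Next to them stand C4 and C3, joined to each other by the ring's double bond, with C4 bonded to C1 and C3 bonded to C9. The step as drawn is `CCN1[CH2:1][CH:4]=[CH:3][CH2:9]1>>CCn1[cH:1][cH:4][cH:3][cH:9]1.[H][H]`. The step drawn here, read from left to right, is a loss of dihydrogen from a five-membered ring (a 1,4-elimination across the ring).

What has to change? H1-C1 and C9-H9 break, and H1-H9 forms. C4-C3 drops to a single bond, while C1-C4 and C3-C9 each rise to a double bond. The products are `CCn1cccc1` and `[H][H]`.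

How hard should that be? The forecaster reasoned that two strong bonds of carbon to hydrogen would have to stretch before the new bond between the hydrogens gave much back. It expected the nitrogen lone pair to help a little at C1 and C9. A barrier somewhat below that of an all-carbon ring would then be the forecast.

And the balance of the whole step? The forecaster reasoned that the new bond between the hydrogens plus the new aromatic ring would not repay the loss of two bonds of carbon to hydrogen. It expected a step mildly uphill in electronic energy.

How high is the climb in the calculation? Unless something else is named, an energy here is an electronic energy at ωB97M-V/def2-TZVP on geometries from B3LYP-D3(BJ)/def2-SVP in the gas phase, and a barrier is counted from the reactant at its lowest located minimum. On that count the calculation arrives at a barrier in electronic energy above the reactant at its lowest located minimum at ωB97M-V/def2-TZVP//B3LYP-D3(BJ)/def2-SVP in the gas phase that comes to 47.8 kcal/mol. The blind forecast of 42.0 kcal/mol for the barrier in electronic energy above the reactant at its lowest located minimum at ωB97M-V/def2-TZVP//B3LYP-D3(BJ)/def2-SVP in the gas phase lies 5.8 kcal/mol under the calculated value.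

Where else can the count begin? A second zero yields a barrier in electronic energy above the minimum at the reactant end of the path at ωB97M-V/def2-TZVP//B3LYP-D3(BJ)/def2-SVP in the gas phase that comes to 47.8 kcal/mol.

What do other levels make of the same structures? Keeping the structures of the saddle point and of the minima on both sides as B3LYP-D3(BJ)/def2-SVP gave them, the barrier in electronic energy above the reactant at its lowest located minimum in the gas phase is 45.5 kcal/mol at B3LYP-D3(BJ)/def2-SVP, 48.9 kcal/mol at M06-2X/6-311+G(d,p), 44.5 kcal/mol at PBE0-D3(BJ)/def2-SVP, 44.7 kcal/mol at PBE0-D3(BJ)/def2-TZVP and 47.8 kcal/mol at ωB97M-V/def2-TZVP.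

How far does each of these stand from the level that supplied the geometries? Set against B3LYP-D3(BJ)/def2-SVP, M06-2X/6-311+G(d,p)//B3LYP-D3(BJ)/def2-SVP raises the barrier, counted from the reactant at its lowest located minimum, by 3.5 kcal/mol, both in electronic energy in the gas phase. The remaining two read in the same way: set against B3LYP-D3(BJ)/def2-SVP, PBE0-D3(BJ)/def2-SVP//B3LYP-D3(BJ)/def2-SVP moves the barrier, counted from the reactant at its lowest located minimum, by 1.0 kcal/mol, which counts as about the same, both in electronic energy in the gas phase, and set against B3LYP-D3(BJ)/def2-SVP, PBE0-D3(BJ)/def2-TZVP//B3LYP-D3(BJ)/def2-SVP moves the barrier, counted from the reactant at its lowest located minimum, by 0.7 kcal/mol, which counts as about the same, both in electronic energy in the gas phase.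

Where does the step lead? The path closes with a reaction energy of 3.5 kcal/mol in electronic energy between the minima at the two ends of the path at ωB97M-V/def2-TZVP//B3LYP-D3(BJ)/def2-SVP in the gas phase. The geometry's own method has a reaction energy of 1.5 kcal/mol in electronic energy between the minima at the two ends of the path at B3LYP-D3(BJ)/def2-SVP in the gas phase. The products and the reactant, taken apart, show a reaction energy of 5.0 kcal/mol in electronic energy between the separate, relaxed molecules of the two sides at ωB97M-V/def2-TZVP//B3LYP-D3(BJ)/def2-SVP in the gas phase. The blind forecast of 6.0 kcal/mol for the reaction energy in electronic energy between the separate, relaxed molecules of the two sides at ωB97M-V/def2-TZVP//B3LYP-D3(BJ)/def2-SVP in the gas phase lies 1.0 kcal/mol over the calculated value and counts as a hit.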